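`CC[C@@:2]1(c2ccco2)[CH2:1][C:6](=O)[O:7]1`

C2 carries an ethyl group and a furan ring, and its two remaining bonds run to the ring methylene C1 and the ring oxygen O7. The furan ring is joined to C2 through the furan carbon next to the furan oxygen. C1 bears two hydrogens and links C2 to the carbonyl carbon C6. Besides its bonds to C1 and O7, C6 holds an exocyclic carbonyl oxygen. The atoms C1, C2, O7 and C6 make up a four-membered lactone ring, and C2 is a stereocentre as drawn. The step as drawn is `CC[C@@:2]1(c2ccco2)[CH2:1][C:6](=O)[O:7]1>>CC[C:2](c1ccco1)=[CH2:1].O=[C:6]=[O:7]`. The step drawn here, read from left to right, is a loss of carbon dioxide from a beta-lactone ([2+2] cycloreversion to an alkene). One molecule stands on the left and two on the right. Two bonds of the ring break, C1-C6 and C2-O7, each a single bond as drawn. These two bonds share no atom, so the ring comes apart into two fragments. The other two ring bonds stay in place: C1-C2 rises to a double bond, and O7-C6 rises to a double bond. One fragment is carbon dioxide, in which C6 bears O7 and the former carbonyl oxygen, the exocyclic bond being double on both sides of the reaction. The other fragment is the alkene, with C1 as a methylene end and C2 as an alkene carbon that still bears the ethyl group and the furan ring and is a stereocentre no longer. The furan ring and the ethyl group hold no bond that changes.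
On geometries from B3LYP-D3(BJ)/def2-SVP throughout: electronic energies in the gas phase, with barriers from the reactant at its lowest located minimum. Between B3LYP/def2-SVP and B3LYP-D3(BJ)/def2-SVP this step's barrier moves by -0.6 kcal/mol: from 25.9 kcal/mol to 25.3 kcal/mol. In its class, 166 steps computed alike, the same change comes to -0.8 kcal/mol in the median and to between -1.3 kcal/mol and -0.5 kcal/mol in eight of ten: this step lies inside that span. Add the class's median to a barrier at B3LYP/def2-SVP: in eight of ten or more of these steps the sum lay within 0.5 kcal/mol of the barrier at B3LYP-D3(BJ)/def2-SVP; on a next step of the class allow for as much. Held against this step: the sum, 25.1 kcal/mol, lies 0.2 kcal/mol from the barrier at B3LYP-D3(BJ)/def2-SVP, 25.3 kcal/mol: inside the allowance. On the same geometries the more reliable ωB97M-V/def2-TZVP gives this step a barrier of 33.3 kcal/mol.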